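Picture yourself in the forecaster's seat. You have the drawn reaction `C=C(C)/[C:1](N)=[CH:6]/[NH2:5]>>C=C(C)[CH:1](N)[C-:6]=[NH2+:5]`, the list of bonds that change, and the level and medium that were asked about. You have no energy, no length and no geometry from any calculation.

What can you read off the drawing? H6 sits on C6 in the reactant `C=C(C)/[C:1](N)=[CH:6]/[NH2:5]` and on C1 in the product `C=C(C)[CH:1](N)[C-:6]=[NH2+:5]`. C6-H6 breaks and C1-H6 forms. C1 and C6 are neighbours, so the hydrogen moves from one carbon to the next, and the three reacting atoms make a ring of three at the saddle point. In the product C6 is drawn with a negative formal charge and N5 with a positive one. C1-C6 drops to a single bond, and N5-C6 rises to a double bond.

How did the forecaster go on from there? The forecaster reasoned that the product is a carbene at C6 held up by the lone pair of N5. It reasoned that giving up the double bond between the carbons for such a centre should cost a great deal of energy. The forecaster thought that the amino groups would ease this cost but would still leave it standing. The forecaster assumed that the shift back from the carbene would be an easy one, so the forward barrier should lie just above the cost of the reaction. From the same argument it expected a late transition state that would look like the carbene. The forecaster pictured H6 bridging the two carbons, with C1-H6 expected to be the tighter contact and C6-H6 expected to be the more stretched one.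

Now to the calculation, geometry before energy. Where does H6 stand at the saddle point? The calculation gives lengths of 1.33 Å for C1-H6 and 1.35 Å for C6-H6 at the transition state. For reference, the path starts with C6-H6 measuring 1.09 Å at the reactant end of the path and ends with C1-H6 measuring 1.11 Å at the product end of the path. The motion across the saddle point has a single imaginary frequency of 1186i cm-1.

How far have the bonds changed? A word on definitions: the charges are IAO charges and the bond orders are of Wiberg's kind, in the IAO basis, at B3LYP-D3(BJ)/def2-SVP. On that footing, C1-H6 stands at 48% of its change in bond order at the transition state, and C6-H6 stands at 56% of its change in bond order. The calculation also gives a synchronicity of 0.92 at the transition state, and along the path the bonds change in one stage.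

How high is the climb? The convention comes here: what follows is electronic energy at ωB97M-V/def2-TZVP on geometries from B3LYP-D3(BJ)/def2-SVP in the gas phase wherever nothing else is named, with each barrier counted from the minimum at the reactant end of the path. The calculation gives a barrier of 57.5 kcal/mol in electronic energy above the minimum at the reactant end of the path at ωB97M-V/def2-TZVP//B3LYP-D3(BJ)/def2-SVP in the gas phase. The product end lies at a reaction energy of 34.7 kcal/mol in electronic energy between the minima at the two ends of the path at ωB97M-V/def2-TZVP//B3LYP-D3(BJ)/def2-SVP in the gas phase. At this level the barrier lies further above the cost of the reaction than the forecaster expected, so the shift back is harder than it assumed.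

Now take the guesses one at a time. On the energy, the blind forecast of 60.0 kcal/mol for the barrier in electronic energy above the minimum at the reactant end of the path at ωB97M-V/def2-TZVP//B3LYP-D3(BJ)/def2-SVP in the gas phase came out 2.5 kcal/mol too high. On the place of the saddle point along the path, the blind forecast that the transition state would be late does not hold: the transition state is central. On the bond to C1, the blind forecast of 1.26 Å for C1-H6 at the transition state came out 0.07 Å too short, which counts as a hit. On the bond to C6, the forecast of 1.38 Å for C6-H6 came out 0.03 Å too long, which counts as a hit.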